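How does this molecule hand its fluorine over to silicon, and where along the way is the hard part?

Let us begin at the reactant end of the path, where every bond is still as drawn. The whole step, as drawn, is `FC(F)(F)c1ccc([C@H:8]([F:6])[CH2:3][SiH3:4])cc1>>[F:6][SiH3:4].FC(F)(F)c1ccc([CH:8]=[CH2:3])cc1`. Take the left side, `FC(F)(F)c1ccc([C@H:8]([F:6])[CH2:3][SiH3:4])cc1`, and walk along its chain. The ring carries a trifluoromethyl group and, at the opposite position, C8. Carbon C8 holds F6 and one hydrogen, and it is joined to C3. C3 is a methylene carbon, and it carries Si4, which holds three hydrogens. So F6 and Si4 stand on neighbouring carbons, and the four atoms F6, C8, C3 and Si4 are the ones to keep in mind.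

As drawn, from left to right, this step is a four-centre beta-elimination of a 2-substituted ethylsilane.

Now compare the two sides. On the right stand `[F:6][SiH3:4]` and `[CH2:3]=[CH:8]c1ccc(C(F)(F)F)cc1`. Si4-F6 forms. Si4-C3 breaks, and C8-F6 breaks too. C3-C8 rises to a double bond. The trifluoromethyl group and the ring are drawn alike on both sides.

To follow the path we need two conventions. What follows is electronic energy at B3LYP-D3(BJ)/def2-SVP in the gas phase wherever nothing else is named, with each barrier counted from the minimum at the reactant end of the path. Bond orders are Wiberg bond orders in the IAO basis.

Keep your eye on the three drawn bonds Si4-F6, Si4-C3 and C8-F6 during the climb: at 25% of the stretch of the path in which the bonds change the electronic energy at B3LYP-D3(BJ)/def2-SVP in the gas phase is 17.2 kcal/mol above the minimum at the reactant end of the path, with Si4-F6 at 2.13 Å (bond order 0.14), Si4-C3 at 1.94 Å (0.83), C8-F6 at 1.53 Å (0.72).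

Where does the transition state lie? The transition state comes at 52% of the stretch of the path in which the bonds change. Judged by how far the bond changes have come at the transition state, 50% on average (under 40% early, over 60% late), the transition state is central; the per cent of the stretch says where it lies on the way, which is another measure.

And how high does it stand? The climb to it comes out as a barrier of 32.5 kcal/mol in electronic energy above the minimum at the reactant end of the path at B3LYP-D3(BJ)/def2-SVP in the gas phase. Beside that stands a barrier of 30.7 kcal/mol in electronic energy above the minimum at the reactant end of the path at ωB97M-V/def2-TZVP//B3LYP-D3(BJ)/def2-SVP in the gas phase.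

Now take the two bonds that break, C8-F6 and Si4-C3. Do they change together or one after the other? Along the path Si4-C3 lags behind C8-F6. At the transition state, C8-F6 is further along than Si4-C3. C8-F6 reaches half of its change at 44% of the stretch of the path in which the bonds change, and Si4-C3 reaches half of its change at 60% of that stretch. And the new bond, Si4-F6? Si4-F6 reaches half of its change at 53% of that stretch. Along the path the bonds change in one stage.

Beyond the transition state, the bonds to look at are again Si4-F6, Si4-C3 and C8-F6: at 75% of the stretch of the path in which the bonds change the electronic energy at B3LYP-D3(BJ)/def2-SVP in the gas phase is 21.6 kcal/mol above the minimum at the reactant end of the path, with Si4-F6 at 1.72 Å (bond order 0.56), Si4-C3 at 2.30 Å (0.27), C8-F6 at 2.20 Å (0.06).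

At 75% of that stretch the path is not yet at its end: the energy there lies 37.1 kcal/mol above the minimum at the product end of the path. The step as drawn has a reaction energy in electronic energy between the minima at the two ends of the path at B3LYP-D3(BJ)/def2-SVP in the gas phase that comes to -15.5 kcal/mol.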